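The bonds to be made and broken can be read from `N#C[CH2:8][C:9]1([N+:3](=[O:1])[O-:7])CCC1>>N#C[CH:8]=[C:9]1CCC1.[N:3](=[O:1])[OH:7]`: H8-O7 forms, H8-C8 breaks and C9-N3 breaks. The drawn reactant holds a ring of four carbon atoms. One ring carbon, C9, carries the nitro group through N3 and also the carbon C8, which bears the cyano group and, among its hydrogens, H8. The hydrogen H8 leaves C8 and ends on O7, an oxygen of that same nitro group, so the atoms H8, C8, C9, N3 and O7 are the ones in play. C8-C9 rises to a double bond. The products are `N#C[CH:8]=[C:9]1CCC1`, which keeps the ring, and `[O:1]=[N:3][OH:7]`, which carries the former H8 on O7. As drawn, from left to right, this step is a five-centre loss of nitrous acid from a nitroalkane.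

The saddle point of this step and the minima on both sides were optimised at B3LYP-D3(BJ)/def2-SVP; the energies at M06-2X/6-31G(d) and M06-2X/def2-TZVP are single points on those structures. How high is the barrier at each of these levels? What reaction energy belongs to each level? How far apart do the levels place the barrier?

Unless something else is named, barriers are counted from the minimum at the reactant end of the path and given in electronic energy, in the gas phase, at B3LYP-D3(BJ)/def2-SVP. The optimised path itself carries a barrier of 39.7 kcal/mol at B3LYP-D3(BJ)/def2-SVP in the gas phase, in electronic energy, above the minimum at the reactant end of the path. The first single point on these structures brings a barrier of 47.1 kcal/mol at M06-2X/6-31G(d)//B3LYP-D3(BJ)/def2-SVP in the gas phase, in electronic energy, above the minimum at the reactant end of the path. The remaining single point delivers a barrier of 44.1 kcal/mol at M06-2X/def2-TZVP//B3LYP-D3(BJ)/def2-SVP in the gas phase, in electronic energy, above the minimum at the reactant end of the path.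

Now the reaction energies, for the same minima and in the same order of levels. The optimised minima come with a 16.4 kcal/mol reaction energy at B3LYP-D3(BJ)/def2-SVP in the gas phase, in electronic energy, between the minima at the two ends of the path. The first single point assigns a 19.6 kcal/mol reaction energy at M06-2X/6-31G(d)//B3LYP-D3(BJ)/def2-SVP in the gas phase, in electronic energy, between the minima at the two ends of the path. The remaining single point assigns a 14.9 kcal/mol reaction energy at M06-2X/def2-TZVP//B3LYP-D3(BJ)/def2-SVP in the gas phase, in electronic energy, between the minima at the two ends of the path.

What remains is the size of each shift in the barrier against the level at which the structures were optimised, again in the same order. In electronic energy in the gas phase, the change from B3LYP-D3(BJ)/def2-SVP to M06-2X/6-31G(d)//B3LYP-D3(BJ)/def2-SVP raises the barrier, counted from the minimum at the reactant end of the path, by 7.4 kcal/mol. For the other single point, in electronic energy in the gas phase, the change from B3LYP-D3(BJ)/def2-SVP to M06-2X/def2-TZVP//B3LYP-D3(BJ)/def2-SVP raises the barrier, counted from the minimum at the reactant end of the path, by 4.4 kcal/mol.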